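What can be said about this barrier before anything is computed for this molecule? Start with the drawings. The reactant is `C[O:6][C@H:7](C)[CH2:5][NH:8]C` and the product is `C[O:6][CH2:5][C@H:7](C)[NH:8]C`. Two neighbouring carbons carry the action. C7 bears the methoxy oxygen O6 and a methyl group, and C5 is the methylene carbon that holds the methylamino nitrogen N8. In the product the two heteroatoms have changed places. To get there, C7-N8 forms and C5-O6 forms, while C7-O6 breaks and C5-N8 breaks. The four reacting atoms C5, O6, C7 and N8 make up a ring of four atoms at the transition state. The atom count on both sides is identical, and so are the kinds of bond, two to oxygen and two to nitrogen among those that change.

A chemist without a computer can look for relatives of this swap that have already been treated.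

What makes these reactions one class: C7-N8 and C5-O6 form, and C7-O6 and C5-N8 break; one reactant molecule; the RGD1 data set, computed anew at B3LYP-D3(BJ)/def2-SVP. Nothing else is shared by rule. The numbers of the class are counted over the 52 reactions of this class from the RGD1 data set that we have computed anew, each with a path of our own that joins its two ends.

How tight is such a four-atom ring at the top of the path? Among these relatives the calculations give a 10th-percentile C7-N8 length of 1.56 Å at the transition states of the class. On the oxygen side they give a 90th-percentile C5-O6 length of 2.43 Å and a 90th-percentile C7-O6 length of 2.44 Å. These are percentiles of the spread among the relatives, and the lengths of the present molecule are a separate matter.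

What does that suggest for the present molecule, bond by bond? For the new bond to nitrogen, the class card's estimate of 1.69 Å for C7-N8 at the transition state, made without this reaction, came out 0.07 Å too long. For the new bond to oxygen, the class card's estimate of 2.27 Å for C5-O6 at the transition state, made without this reaction, came out 0.07 Å too short. For the old bond to oxygen, the class card's estimate of 2.32 Å for C7-O6 at the transition state, made without this reaction, came out 0.03 Å too short. For the old bond to nitrogen, the class card's estimate of 1.68 Å for C5-N8 at the transition state, made without this reaction, came out 0.10 Å too long. The optimised saddle point of this reaction itself has lengths of 1.62 Å for C7-N8 and 2.34 Å for C5-O6 and 2.35 Å for C7-O6 and 1.58 Å for C5-N8 at the transition state. How do the two oxygen contacts stand against one another? Here C5-O6 at the transition state, 2.34 Å, and C7-O6, 2.35 Å, are about the same.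

Distances are one way to read progress, bond orders another; the bond orders are of Wiberg's kind, in the IAO basis, at B3LYP-D3(BJ)/def2-SVP. Which of the bonds at C7 has moved further? By that measure, C7-O6 is further along than C7-N8 at the transition state. Across the two bonds that form, at the transition state, C7-N8 is further along than C5-O6. As to where the saddle point lies on the path, this is a central transition state.

Now the energies, and the convention comes with them: barriers are counted from the minimum at the reactant end of the path; unless something else is named they are given in electronic energy, in the gas phase, at ωB97M-V/def2-TZVP//B3LYP-D3(BJ)/def2-SVP. How high do the relatives sit? The anchor is a median barrier of the class of 80.5 kcal/mol in electronic energy above the minimum at the reactant end of the path. That number is a median over the relatives, and this molecule's own barrier is a separate matter. How does the swap come out in energy between its two ends among the relatives? The count yields a median reaction energy of the class of 0.1 kcal/mol in electronic energy.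

What does the card say for the present case? Here the class card's estimate of 80.3 kcal/mol for the barrier in electronic energy above the minimum at the reactant end of the path at ωB97M-V/def2-TZVP//B3LYP-D3(BJ)/def2-SVP in the gas phase, made without this reaction, came out 0.3 kcal/mol too low. How trustworthy is this way of estimating across the relatives themselves? Tested on them, it shows a mean absolute error of 4.8 kcal/mol for the card's own estimate of the barrier in electronic energy (the median of the other members), each member left out in turn. In the same test, for 31% of the members the left-out estimate lies within two kcal/mol of the calculated barrier.

Last comes what the calculation finds for this molecule alone. Between reactant and product it gives a reaction energy of 0.8 kcal/mol in electronic energy between the minima at the two ends of the path at ωB97M-V/def2-TZVP//B3LYP-D3(BJ)/def2-SVP in the gas phase. The climb to the four-atom ring comes out as a barrier of 80.6 kcal/mol in electronic energy above the minimum at the reactant end of the path at ωB97M-V/def2-TZVP//B3LYP-D3(BJ)/def2-SVP in the gas phase.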